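`COc1ccc(COc2ccc3c(c2)OC[C:3]3=[O:4])cc1.[RuH:5]<-1<-2<-3<-4<-5<-6(<-[c]7(C)[cH]1[c]5([cH]4[c]3([cH]72)C)C)[O]CC[NH:6]6C`

Both sides of this step keep the same frame: the methoxybenzyl ether on the benzofuran skeleton, the mesitylene ring on Ru5, and the chelate that holds Ru5 through N6 and an alkoxide oxygen. Here is the step, from a benzofuranone ketone and a ruthenium hydride complex to the benzofuranol and a ruthenium amide complex: `COc1ccc(COc2ccc3c(c2)OC[C:3]3=[O:4])cc1.[RuH:5]<-1<-2<-3<-4<-5<-6(<-[c]7(C)[cH]1[c]5([cH]4[c]3([cH]72)C)C)[O]CC[NH:6]6C>>COc1ccc(COc2ccc3c(c2)OC[C@@H:3]3[OH:4])cc1.[Ru:5]1<-2<-3<-4<-5<-6([N:6](CC[O]1)C)<-[cH]1[c]6(C)[cH]5[c]4(C)[cH]3[c]21C`. What happens here is the reduction of a carbonyl group by a ruthenium hydride and the amine bound beside it. Arrows in the drawing mark ligand atoms that lend electrons to the metal, and neighbouring carbons with arrows are held side-on as one unit. Both energies and geometries were produced by the neural network potential OrbMol v2. The ligands of Ru5 at the start include mesitylene and an amino alkoxide. N6 also carries a methyl group and H6, while H5 sits on Ru5 itself. On the other partner, C3-O4 is the carbonyl, and C3 is part of the oxygen ring fused to the benzene ring. By the drawing, C3-H5 and O4-H6 form while Ru5-H5 and N6-H6 break. The product drawing gives C3 a stereo mark.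

The drawing leaves some questions open. Do the partners stay together? Which way does the fused ring turn against the ring ligand? How far has each hydrogen travelled at the saddle point? Does anything sit between the ketone and the alcohol?

The two molecules lie together as a single complex at the start and at the end. No bond lengths are given for the start and the end, as too few were checked. In the arrangement computed, the aromatic ring on C3 points away from the ring ligand of Ru5. Take H5: C3-H5 is 1.18 Å at the saddle point, and Ru5-H5 comes to 2.02 Å in the transition structure. Now H6: at the saddle point N6-H6 is 1.19 Å, and at the saddle point O4-H6 measures 1.32 Å. At the transition state the hydride lies nearer to carbon than to the metal but still bridges both, and the proton is on the move. At the transition state the angle Ru5-H5-C3 comes to 154°, and the angle N6-H6-O4 measures 172° in the transition state. O4-C3 is 1.33 Å at the saddle, and Ru5-N6 is 2.11 Å at the saddle. The path runs through to the alcohol, and it is less sure that no ion pair, with the hydride alone moved, lies on the way behind a saddle point of its own.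

OrbMol v2 was fitted to ωB97M-V/def2-TZVPD, and a small network taught at that level on like steps corrected the electronic energies. Zero-point energy is not part of the electronic energies, while a hydrogen moves in this step. The scale is gas-phase electronic energy, from the first minimum. The step carries an activation barrier of 20.5 kcal/mol. Only one starting conformer and arrangement of the partners was followed. The end lies 12.3 kcal/mol above the start, which leaves a return barrier of 8.2 kcal/mol.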